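I start with what is drawn. The first molecule is `C/[N+:8]([CH2-:3])=[CH:5]\C#N`. N8 carries a formal positive charge and a methyl group. On one side of N8 sits C3, a methylene end with a formal negative charge. On the other side sits C5, which bears one hydrogen and a cyano group. The second molecule is `CC(C)(C)[C:4]#[CH:7]`. C4 holds the tert-butyl group. C7 is the terminal carbon of the triple bond and has only a hydrogen.

Now the product, `CC(C)(C)[C:4]1=[CH:7][CH2:3][N:8](C)[C@@H:5]1C#N`. I trace the ring atom by atom: C4, C7, C3, N8, C5, and back to C4. Five atoms. C5-C4 forms. C3-C7 forms. So the carbon with the cyano group ends up beside the carbon with the tert-butyl group, and the two unsubstituted ends meet each other. The triple bond C4-C7 drops to a double bond, and the double bond N8-C5 drops to a single bond.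

That settles the connectivity. I move on to the energy. How high is the saddle point? And does that height stay put when the same structures are handed to another level of theory?

An energy needs its convention before anything else: what follows is electronic energy at ωB97M-V/def2-TZVP on geometries from B3LYP-D3(BJ)/def2-SVP in the gas phase wherever nothing else is named, with each barrier counted from the separated molecules.

For the climb the calculation gives a 2.8 kcal/mol barrier in electronic energy above the separated molecules at ωB97M-V/def2-TZVP//B3LYP-D3(BJ)/def2-SVP in the gas phase.

Next I put all the levels side by side: keeping the structures of the saddle point and of the minima on both sides as B3LYP-D3(BJ)/def2-SVP gave them, the barrier in electronic energy above the separated molecules in the gas phase is 0.2 kcal/mol at B3LYP-D3(BJ)/def2-SVP, 1.8 kcal/mol at ωB97X-D/def2-SVP, 4.2 kcal/mol at ωB97X-D/def2-TZVP and 2.8 kcal/mol at ωB97M-V/def2-TZVP.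

Then the shifts against the geometry's own level, one at a time. As computed, going from B3LYP-D3(BJ)/def2-SVP to ωB97X-D/def2-SVP//B3LYP-D3(BJ)/def2-SVP, in electronic energy in the gas phase, raises the barrier, counted from the separated molecules, by 1.6 kcal/mol.

With the other basis set, going from B3LYP-D3(BJ)/def2-SVP to ωB97X-D/def2-TZVP//B3LYP-D3(BJ)/def2-SVP, in electronic energy in the gas phase, raises the barrier, counted from the separated molecules, by 4.0 kcal/mol.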